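`CC(=O)c1ccc([C@:6]2(C)[CH2:9][C:7](=O)[O:4]2)cc1`

The bonds C9-C7 and C6-O4 have to break, while C9-C6 rises to a double bond and O4-C7 rises to a double bond. The reactant `CC(=O)c1ccc([C@:6]2(C)[CH2:9][C:7](=O)[O:4]2)cc1` holds a four-membered ring, and its ring carbon C6 bears a methyl group and an aryl ring with an acetyl group. The ring comes apart into two molecules, the alkene `[CH2:9]=[C:6](C)c1ccc(C(C)=O)cc1` and carbon dioxide `O=[C:7]=[O:4]`. C9 ends up as the methylene end of the alkene, and C7 and O4 leave as part of carbon dioxide. As drawn, from left to right, this step is a loss of carbon dioxide from a beta-lactone ([2+2] cycloreversion to an alkene).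

How high is the barrier of this step? And what becomes of that one number when the kind of energy, the level of theory and the surroundings of the molecule change, with the saddle point itself staying the same?

A convention comes first: the level is ωB97M-V/def2-TZVP//B3LYP-D3(BJ)/def2-SVP in the gas phase and the energies are given in electronic energy, unless something else is named; a barrier is counted from the reactant at its lowest located minimum. On that footing the calculation gives a barrier of 38.5 kcal/mol in electronic energy above the reactant at its lowest located minimum at ωB97M-V/def2-TZVP//B3LYP-D3(BJ)/def2-SVP in the gas phase.

The bare electronic energy is only the starting point of a ladder of energies. Its next rung carries a barrier of 36.2 kcal/mol in electronic energy with zero-point energy above the reactant at its lowest located minimum at ωB97M-V/def2-TZVP//B3LYP-D3(BJ)/def2-SVP in the gas phase. Enthalpy comes next, with a barrier of 36.6 kcal/mol in enthalpy above the reactant at its lowest located minimum at ωB97M-V/def2-TZVP//B3LYP-D3(BJ)/def2-SVP in the gas phase. Free energy then stands at a barrier of 35.5 kcal/mol in free energy (harmonic, 1 atm) above the reactant at its lowest located minimum at ωB97M-V/def2-TZVP//B3LYP-D3(BJ)/def2-SVP in the gas phase. The same rungs can also be read at the level of the geometries, where going from electronic energy to free energy (harmonic, 1 atm) at B3LYP-D3(BJ)/def2-SVP in the gas phase lowers the barrier, counted from the reactant at its lowest located minimum, by 3.0 kcal/mol.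

The treatment of low modes after Grimme places the entropy of each vibration between that of a harmonic oscillator and that of a free rotor, the closer to the rotor the softer the vibration, while zero-point energy and enthalpy stay harmonic. With this treatment the saddle point comes out at a barrier of 35.7 kcal/mol in free energy (low modes after Grimme, 1 atm) above the reactant at its lowest located minimum at ωB97M-V/def2-TZVP//B3LYP-D3(BJ)/def2-SVP in the gas phase. A change of standard state brings a barrier of 35.5 kcal/mol in free energy (harmonic, 1 M) above the reactant at its lowest located minimum at ωB97M-V/def2-TZVP//B3LYP-D3(BJ)/def2-SVP in the gas phase and a barrier of 35.7 kcal/mol in free energy (low modes after Grimme, 1 M) above the reactant at its lowest located minimum at ωB97M-V/def2-TZVP//B3LYP-D3(BJ)/def2-SVP in the gas phase.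

What happens when the structures stay fixed and only the method of computing their energies is exchanged? Set side by side, the barrier in electronic energy above the reactant at its lowest located minimum in the gas phase, always with the saddle point and the minima on both sides as optimised at B3LYP-D3(BJ)/def2-SVP, comes to 32.6 kcal/mol at B3LYP-D3(BJ)/def2-SVP, 42.1 kcal/mol at M06-2X/6-31G(d), 34.9 kcal/mol at PBE0-D3(BJ)/def2-TZVP, 36.8 kcal/mol at ωB97X-D/6-311+G(d,p) and 38.5 kcal/mol at ωB97M-V/def2-TZVP. Each of these values can also be measured against the level that produced the geometries. In electronic energy in the gas phase, the change from B3LYP-D3(BJ)/def2-SVP to PBE0-D3(BJ)/def2-TZVP//B3LYP-D3(BJ)/def2-SVP raises the barrier, counted from the reactant at its lowest located minimum, by 2.3 kcal/mol. In electronic energy in the gas phase, the change from B3LYP-D3(BJ)/def2-SVP to ωB97X-D/6-311+G(d,p)//B3LYP-D3(BJ)/def2-SVP raises the barrier, counted from the reactant at its lowest located minimum, by 4.2 kcal/mol. In electronic energy in the gas phase, the change from B3LYP-D3(BJ)/def2-SVP to M06-2X/6-31G(d)//B3LYP-D3(BJ)/def2-SVP raises the barrier, counted from the reactant at its lowest located minimum, by 9.5 kcal/mol.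

The last question concerns a surrounding solvent: how far does the barrier move when a continuum takes the place of empty space? For the polar nitrile solvent, going from the gas phase to a conductor-like polarizable continuum model of acetonitrile at B3LYP-D3(BJ)/def2-SVP, in electronic energy, lowers the barrier, counted from the reactant at its lowest located minimum, by 5.3 kcal/mol, and going from the gas phase to the SMD (solvation model based on density) continuum model of acetonitrile at B3LYP-D3(BJ)/def2-SVP, in electronic energy, lowers the barrier, counted from the reactant at its lowest located minimum, by 4.7 kcal/mol. For the aromatic solvent, going from the gas phase to a conductor-like polarizable continuum model of toluene at B3LYP-D3(BJ)/def2-SVP, in electronic energy, lowers the barrier, counted from the reactant at its lowest located minimum, by 2.7 kcal/mol, and going from the gas phase to the SMD (solvation model based on density) continuum model of toluene at B3LYP-D3(BJ)/def2-SVP, in electronic energy, lowers the barrier, counted from the reactant at its lowest located minimum, by 2.2 kcal/mol.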